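The forecaster's first thought on seeing the two structures was that the step should run strongly downhill.

The step drawn here, read from left to right, is a 1,3-dipolar cycloaddition of an azomethine ylide to an alkene.

Partner A is `[CH2-:7]/[N+:1](C)=[CH:9]\[C:3](C)=O`, which bears N1, C3, C7 and C9, and partner B is `[CH2:4]=[CH:8]C(F)(F)F`, which bears C4 and C8.

Read as drawn, partner A is a chain of three atoms, C7, N1 and C9, with a methyl group on N1. N1 carries the positive formal charge and C7 the negative one. C7 is a methylene end, while C9 bears one hydrogen and the acetyl group, whose carbonyl carbon is C3. In partner B, C8 bears the trifluoromethyl group, C4 is the terminal methylene, and the two are joined by the double bond C4-C8.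

Each end of the chain in partner A meets one carbon of partner B: C7 meets C8, and C9 meets C4. Two bonds form in the step, C9-C4 and C7-C8, and none breaks. The double bonds C4-C8 and N1-C9 each drop to a single bond. The product closes a ring through N1, C7, C8, C4 and C9. In that ring C7 stands next to C8, and C9 stands next to C4. The methyl group stays on N1, the acetyl group stays on C9, and the trifluoromethyl group stays on C8.

The forecaster reasoned that the acetyl group on C9 would weaken the electron-donor ability of partner A somewhat. It reasoned that the trifluoromethyl group would make partner B a reasonable acceptor. The forecaster concluded that the pairing should be one of normal electron demand, and it judged the height of the barrier on those terms. The forecaster thought that the electronic push toward unequal bonds would be weak. It expected the two forming bonds to be of similar length. It expected C7-C8 to be slightly shorter because C7 should carry the larger donor coefficient. The forecaster concluded from bonds of that length and a strongly downhill step that the transition state should be early.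

Three matters now stand open: the lengths of the new bonds at the transition state, the bonding present there, and the height of the barrier. The calculation describes an endo transition state, with the acetyl carbonyl group s-cis to N1-C9, and its geometry comes first.

The optimised structure has C9-C4 measuring 2.41 Å at the transition state. The forecast of 2.32 Å for C9-C4 was 0.09 Å too short, which counts as a hit.

At the other end of the chain the structure has C7-C8 measuring 2.32 Å. The forecast of 2.22 Å for C7-C8 was 0.10 Å too short, which counts as a hit.

Set side by side, C9-C4 at the transition state, 2.41 Å, is longer than C7-C8, 2.32 Å. The finished ring has C9-C4 measuring 1.54 Å at the product end of the path and C7-C8 measuring 1.56 Å.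

The bonding at the saddle point is the next matter. The bond orders are of Wiberg's kind, in the IAO basis, at B3LYP-D3(BJ)/def2-SVP. The two new contacts appear as C9-C4 with a bond order of 0.28 at the transition state and C7-C8 with a bond order of 0.30. Within the partners, the computed structure has C4-C8 with a bond order of 1.57, C9-C3 with a bond order of 1.13 and C7-N1 with a bond order of 1.39. C9-C4 has made 26% of its change in bond order, and C7-C8 has made 30% of its change in bond order. The two forming bonds have made 28% of their change in bond order on average. For the pair of forming bonds the calculation reports a synchronicity of 0.94 at the transition state. C7-C8 and C9-C4 are about equally far along at the transition state. The path runs in one stage. On the place of the saddle point along the path, the blind forecast that the transition state would be early holds: this is an early transition state.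

Energies complete the account. Unless something else is named, an energy here is an electronic energy with zero-point energy at PBE0-D3(BJ)/def2-TZVP on geometries from B3LYP-D3(BJ)/def2-SVP in the gas phase, and a barrier is counted from the separated molecules. Over the whole step the calculation gives a -52.1 kcal/mol reaction energy in electronic energy with zero-point energy between the separate, relaxed molecules of the two sides at PBE0-D3(BJ)/def2-TZVP//B3LYP-D3(BJ)/def2-SVP in the gas phase.

The frontier orbitals of the two partners come next. Partner A has the HOMO of partner A at -5.2 eV at B3LYP-D3(BJ)/def2-SVP and the LUMO of partner A at -1.3 eV at B3LYP-D3(BJ)/def2-SVP. Partner B has the HOMO of partner B at -8.4 eV at B3LYP-D3(BJ)/def2-SVP and the LUMO of partner B at -0.9 eV at B3LYP-D3(BJ)/def2-SVP. The gap from the HOMO of partner A to the LUMO of partner B at B3LYP-D3(BJ)/def2-SVP, 4.3 eV, is smaller than the gap from the HOMO of partner B to the LUMO of partner A at B3LYP-D3(BJ)/def2-SVP, 7.1 eV.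

The cost of bringing each partner into its shape at the saddle point is the following item. The electronic distortion energy of partner A at B3LYP-D3(BJ)/def2-SVP in the gas phase, 9.2 kcal/mol, and that of partner B, 8.3 kcal/mol, are about the same. Once distorted, the partners meet with an electronic interaction energy of -21.9 kcal/mol between the two distorted partners at the transition state at B3LYP-D3(BJ)/def2-SVP in the gas phase.

There remains the barrier itself. The climb comes out as a barrier of 5.5 kcal/mol in electronic energy with zero-point energy above the complex of the two partners at PBE0-D3(BJ)/def2-TZVP//B3LYP-D3(BJ)/def2-SVP in the gas phase. The second count of the same saddle point is a barrier of 0.0 kcal/mol in electronic energy with zero-point energy above the separated molecules at PBE0-D3(BJ)/def2-TZVP//B3LYP-D3(BJ)/def2-SVP in the gas phase. The blind forecast of 10.0 kcal/mol for the barrier in electronic energy with zero-point energy above the separated molecules at PBE0-D3(BJ)/def2-TZVP//B3LYP-D3(BJ)/def2-SVP in the gas phase was 10.0 kcal/mol too high.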